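The reaction `CC(=O)O[C:7]1=[CH:9][CH:4]=[CH:6][C@@H:5]1[SiH3:2]>>CC(=O)O[C@@:7]1([SiH3:2])[CH:9]=[CH:4][CH:6]=[CH:5]1` starts from a ring with two groups on neighbouring carbons. The drawn ring holds five carbon atoms. C5 carries the silyl group, with its silicon Si2, and one hydrogen. Its neighbour C7 carries the oxygen of the ester group and is drawn with a double bond to C9. A second drawn double bond joins C4 and C6.

What must change? Si2-C7 forms and Si2-C5 breaks, so that C7 ends up with both the silyl group and the ester oxygen. C5-C6 rises to a double bond and C9-C4 rises to a double bond. C7-C9 drops to a single bond and C4-C6 drops to a single bond.

The step drawn here, read from left to right, is a [1,5]-sigmatropic shift of a silyl group around a cyclopentadiene ring.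

What would the structures lead one to expect? One would expect the silicon to sit between C5 and C7 at the saddle point, at like distances from both. The forecaster reasoned that Si2-C5 and Si2-C7 would change in concert, with neither leading the other. The path should pass through one saddle in one stage, with no intermediate plateau. The forecaster judged that the bridging silicon would keep the transition state central. The forecaster assumed a penalty on the barrier from C7, the destination carbon that bears the ester group.

Two conventions come first. What follows is electronic energy at B3LYP-D3(BJ)/def2-SVP in the gas phase wherever nothing else is named, with each barrier counted from the minimum at the reactant end of the path. By bond order is meant the Wiberg bond order in the IAO basis, by charge the IAO charge.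

The bonds to watch along the path are Si2-C5 and Si2-C7. 1% into the stretch of the path in which the bonds change, the electronic energy at B3LYP-D3(BJ)/def2-SVP in the gas phase stands at 3.7 kcal/mol above the minimum at the reactant end of the path; Si2-C7 is 2.64 Å long (bond order 0.06), Si2-C5 is 1.95 Å long (0.77).

How high is the pass? The calculation gives a barrier in electronic energy above the minimum at the reactant end of the path at B3LYP-D3(BJ)/def2-SVP in the gas phase that comes to 16.1 kcal/mol. Beside it stands a barrier in electronic energy above the minimum at the reactant end of the path at ωB97M-V/def2-TZVP//B3LYP-D3(BJ)/def2-SVP in the gas phase that comes to 14.1 kcal/mol. The blind forecast of 17.0 kcal/mol for the barrier in electronic energy above the minimum at the reactant end of the path at B3LYP-D3(BJ)/def2-SVP in the gas phase was 0.9 kcal/mol too high, which counts as a hit.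

Where does the transition state lie? The transition state lies at 59% of the stretch of the path in which the bonds change. The blind forecast that the transition state would be central holds: judged by how far the bond changes have come, the transition state is central.

Where do Si2-C5 and Si2-C7 stand there? At the transition state, Si2-C5 and Si2-C7 are about equally far along. On the sequence of the two bonds, the blind forecast that the two bonds would change together along the path is left without a verdict here.

How many stages does the path have? The forecast that the path would run in one stage holds: the path runs in one stage.

Further along, look again at Si2-C7 and Si2-C5. 76% into the stretch of the path in which the bonds change, the electronic energy at B3LYP-D3(BJ)/def2-SVP in the gas phase stands at 13.5 kcal/mol above the minimum at the reactant end of the path; Si2-C7 is 2.06 Å long (bond order 0.63), Si2-C5 is 2.38 Å long (0.18). The point at 76% of that stretch is not the path's end: its energy stands 5.9 kcal/mol above the minimum at the product end of the path. The step carries a 7.6 kcal/mol reaction energy in electronic energy between the minima at the two ends of the path at B3LYP-D3(BJ)/def2-SVP in the gas phase.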